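Let us begin with what stands on the board: `CC[N+:7](=[CH2:5])[O-:2].C/[CH:8]=[CH:6]/C1OCCO1>>CC[N:7]1[CH2:5][C@@H:6](C2OCCO2)[C@H:8](C)[O:2]1`. The first thing the forecaster thought was that C5 and O2 would be the two ends of a three-atom dipole. C6 and C8 would then be the two-atom component.

We read the drawing before going on. C5 is a methylene end, doubly bonded to N7, and N7 also carries O2 and an ethyl group. C8 carries a methyl group, and C6 carries a five-membered ring with two oxygens. The bonds C5-C6 and O2-C8 form, and the product holds a new five-membered ring of N7, C5, C6, C8 and O2. The step drawn here, read from left to right, is a 1,3-dipolar cycloaddition of a nitrone to an alkene.

From there the forecaster reasoned toward a barrier. It judged that neither group on the alkene would be strongly activating. The forecaster concluded that this unactivated and disubstituted alkene should pay for that in its barrier.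

The lengths should depend on the same two groups. The forecaster argued that the methyl on C8 would be mildly donating. It reasoned that the two oxygens of the acetal would withdraw inductively and make C6 the slightly more electrophilic end, a ranking that is probably mistaken, since the methyl and the acetal both tend to give that role to C8. The forecaster mistook C5 for the nucleophilic end of the dipole, which in a nitrone is the oxygen. It expected C5-C6 to be the more advanced bond at the transition state. The forecaster reasoned that O2-C8 should trail because of the methyl on C8. The forecaster assumed that an oxygen-carbon bond should be the later one to form here.

The forecaster pictured forming bonds that should still be long and pi systems that should be only partly disrupted. It concluded that the transition state should be central.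

Now we leave the forecast on the board and go to the calculation. Partner A is `[CH2:5]=[N+:7]([O-:2])CC`, which bears O2, C5 and N7, and partner B is `C/[CH:8]=[CH:6]/C1OCCO1`, which bears C6 and C8.

We start with the two new bonds. The optimised structure has a C5-C6 distance of 2.20 Å at the transition state. The forecast of 2.15 Å for C5-C6 proved 0.05 Å too short, which counts as a hit. On the oxygen side the structure shows an O2-C8 distance of 2.13 Å. The forecast of 2.22 Å for O2-C8 proved 0.09 Å too long, which counts as a hit. Once the ring has closed, the same two bonds come to a C5-C6 distance of 1.54 Å at the product end of the path and an O2-C8 distance of 1.45 Å.

We need one definition for the next question: by bond order is meant the Wiberg bond order in the IAO basis, by charge the IAO charge, at B3LYP-D3(BJ)/def2-SVP. How far have the two bonds come? We find a C5-C6 bond order of 0.37 at the transition state and an O2-C8 bond order of 0.33. The structure also carries a C5-N7 bond order of 1.39, a C6-C8 bond order of 1.49 and an N7-O2 bond order of 1.21. C5-C6 has covered 38% of the way to its product bond order, and O2-C8 has covered 36% of the way to its product bond order. On average the two forming bonds stand at 37% of their change in bond order. The blind forecast that the transition state would be central does not hold: this is an early transition state. The path has a single stage, with a synchronicity of 0.97 at the transition state.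

Now the energy, and with it our convention: unless something else is named, barriers are counted from the separated molecules and given in electronic energy, in the gas phase, at ωB97M-V/def2-TZVP//B3LYP-D3(BJ)/def2-SVP. This step's numbers are for its endo transition state, which lies above the exo one. We look across the frontier orbitals of the two partners: the gap from the HOMO of partner A to the LUMO of partner B at B3LYP-D3(BJ)/def2-SVP, 6.2 eV, and the gap from the HOMO of partner B to the LUMO of partner A at B3LYP-D3(BJ)/def2-SVP, 6.3 eV, are about the same. Next we ask what the approach costs. The electronic distortion energy of partner A at B3LYP-D3(BJ)/def2-SVP in the gas phase, 15.5 kcal/mol, is larger than that of partner B, 10.4 kcal/mol. The 15.5 kcal/mol of electronic energy to distort partner A, the 10.4 kcal/mol of electronic energy to distort partner B and the electronic interaction energy of -18.6 kcal/mol between them add up to the barrier of 7.3 kcal/mol in electronic energy above the separated molecules at B3LYP-D3(BJ)/def2-SVP in the gas phase.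

The whole step comes with a reaction energy of -37.4 kcal/mol at ωB97M-V/def2-TZVP//B3LYP-D3(BJ)/def2-SVP in the gas phase, in electronic energy, between the separate, relaxed molecules of the two sides.

The climb itself remains, and we compare it across the methods on the board. With the saddle point and the minima on both sides kept as optimised at B3LYP-D3(BJ)/def2-SVP, the barrier in electronic energy above the separated molecules in the gas phase comes to 7.3 kcal/mol at B3LYP-D3(BJ)/def2-SVP, 7.1 kcal/mol at B3LYP-D3(BJ)/6-31G(d), 8.9 kcal/mol at M06-2X/6-31G(d), 10.2 kcal/mol at PBE0-D3(BJ)/def2-TZVP and 11.9 kcal/mol at ωB97M-V/def2-TZVP. The blind forecast of 18.5 kcal/mol for the barrier in electronic energy above the separated molecules at ωB97M-V/def2-TZVP//B3LYP-D3(BJ)/def2-SVP in the gas phase proved 6.6 kcal/mol too high.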